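Start with the drawing and claim nothing beyond it: `C[C@@:9]1(Oc2ccccc2)[CH2:3][O:4][C:2]1=O>>C[C:9](Oc1ccccc1)=[CH2:3].O=[C:2]=[O:4]`. The reactant holds a four-membered ring of three carbons and one oxygen. C9 carries a methyl group and a phenoxy group, and it is bonded to the carbonyl carbon C2 and to the methylene carbon C3. C3 is bonded to the ring oxygen O4, which closes the ring at C2. Two bonds break, C9-C2 and C3-O4. C9-C3 rises to a double bond, and O4-C2 rises to a double bond. What remains is an alkene that keeps the methyl and phenoxy groups on C9, and carbon dioxide, which holds C2 and O4.

As drawn, from left to right, this step is a loss of carbon dioxide from a beta-lactone ([2+2] cycloreversion to an alkene).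

What has to be known next? How high is the climb to the saddle point, and what exactly does that height count? A barrier means nothing until its terms are named. The level is ωB97M-V/def2-TZVP//B3LYP-D3(BJ)/def2-SVP in the gas phase, the energies are given in electronic energy and a barrier is counted from the reactant at its lowest located minimum, unless something else is named. On those terms the step faces a 46.0 kcal/mol barrier at ωB97M-V/def2-TZVP//B3LYP-D3(BJ)/def2-SVP in the gas phase, in electronic energy, above the reactant at its lowest located minimum.

Does that figure stay put when the kind of energy is changed? The next kind brings a 43.0 kcal/mol barrier at ωB97M-V/def2-TZVP//B3LYP-D3(BJ)/def2-SVP in the gas phase, in electronic energy with zero-point energy, above the reactant at its lowest located minimum. For enthalpy the calculation has a 43.4 kcal/mol barrier at ωB97M-V/def2-TZVP//B3LYP-D3(BJ)/def2-SVP in the gas phase, in enthalpy, above the reactant at its lowest located minimum. The next entry is a 42.2 kcal/mol barrier at ωB97M-V/def2-TZVP//B3LYP-D3(BJ)/def2-SVP in the gas phase, in free energy (harmonic, 1 atm), above the reactant at its lowest located minimum.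

What about the softest vibrations? The treatment of low modes after Grimme places each vibration's entropy between that of a harmonic oscillator and that of a free rotor, closer to the rotor the softer the vibration, while zero-point energy and enthalpy stay harmonic. That treatment yields a 42.5 kcal/mol barrier at ωB97M-V/def2-TZVP//B3LYP-D3(BJ)/def2-SVP in the gas phase, in free energy (low modes after Grimme, 1 atm), above the reactant at its lowest located minimum.

And the standard state? The harmonic treatment now gives a 42.2 kcal/mol barrier at ωB97M-V/def2-TZVP//B3LYP-D3(BJ)/def2-SVP in the gas phase, in free energy (harmonic, 1 M), above the reactant at its lowest located minimum. The treatment of low modes gives a 42.5 kcal/mol barrier at ωB97M-V/def2-TZVP//B3LYP-D3(BJ)/def2-SVP in the gas phase, in free energy (low modes after Grimme, 1 M), above the reactant at its lowest located minimum.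

One question remains: how much of the number belongs to the level of theory? Keep the geometries and vary only the level. With the saddle point and the minima on both sides kept as optimised at B3LYP-D3(BJ)/def2-SVP, the barrier in electronic energy above the reactant at its lowest located minimum in the gas phase comes to 42.8 kcal/mol at B3LYP-D3(BJ)/def2-SVP, 42.6 kcal/mol at B3LYP/6-31G(d), 45.7 kcal/mol at ωB97X-D/6-311+G(d,p) and 46.0 kcal/mol at ωB97M-V/def2-TZVP.

What does each departure from the geometry's own level do? Going from B3LYP-D3(BJ)/def2-SVP to B3LYP/6-31G(d)//B3LYP-D3(BJ)/def2-SVP, in electronic energy in the gas phase, moves the barrier, counted from the reactant at its lowest located minimum, by 0.2 kcal/mol: the two values count as about the same. Then the second comparison: going from B3LYP-D3(BJ)/def2-SVP to ωB97X-D/6-311+G(d,p)//B3LYP-D3(BJ)/def2-SVP, in electronic energy in the gas phase, raises the barrier, counted from the reactant at its lowest located minimum, by 2.9 kcal/mol.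

Where does the step lead? The step has a -19.4 kcal/mol reaction energy at ωB97M-V/def2-TZVP//B3LYP-D3(BJ)/def2-SVP in the gas phase, in electronic energy, between the minima at the two ends of the path. The path shows a -22.4 kcal/mol reaction energy at B3LYP-D3(BJ)/def2-SVP in the gas phase, in electronic energy, between the minima at the two ends of the path.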